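I start from the drawing: `C/[N:8]=[C:5](\C1CC1)[N-:6][N+:9]#[C:1]C(F)F>>C[n:8]1[c:5](C2CC2)[n:6][n:9][c:1]1C(F)F`. I read it atom by atom. C1 carries a difluoromethyl group and is triple-bonded to N9. N9 carries the positive formal charge. Its neighbour N6 carries the negative one. N6 is bonded to C5, and C5 carries a cyclopropyl ring. C5 is double-bonded to N8, and N8 carries a methyl group. So the chain runs C1, N9, N6, C5, N8: five atoms, open at both ends. C1-N8 is the one bond drawn as new, so the chain closes to a five-membered ring. That ring holds three nitrogens and two carbons. The three substituents stay on the atoms that carried them, and the product has no formal charges.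

As drawn, from left to right, this step is a ring closure of an N-imidoyl nitrile imine to a 4H-1,2,4-triazole.

Now I set my questions. How high is the barrier? What happens to that number when I change the kind of energy? What happens when I change the level? What happens when I change the medium? And where does the step end?

I fix the convention now: the setting, unless another is named: electronic energy, ωB97M-V/def2-TZVP//B3LYP-D3(BJ)/def2-SVP, the gas phase, with a barrier measured from the reactant at its lowest located minimum. The step has a 3.8 kcal/mol barrier in electronic energy above the reactant at its lowest located minimum at ωB97M-V/def2-TZVP//B3LYP-D3(BJ)/def2-SVP in the gas phase.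

I move on to the kind of energy. Zero-point energy is the vibrational energy that a molecule keeps even in its lowest quantum state. I take that term in next. The step now shows a 3.3 kcal/mol barrier in electronic energy with zero-point energy above the reactant at its lowest located minimum at ωB97M-V/def2-TZVP//B3LYP-D3(BJ)/def2-SVP in the gas phase. Enthalpy is my next stop, with a 2.9 kcal/mol barrier in enthalpy above the reactant at its lowest located minimum at ωB97M-V/def2-TZVP//B3LYP-D3(BJ)/def2-SVP in the gas phase. Then comes free energy, and I write down a 3.9 kcal/mol barrier in free energy (harmonic, 1 atm) above the reactant at its lowest located minimum at ωB97M-V/def2-TZVP//B3LYP-D3(BJ)/def2-SVP in the gas phase. The low modes get their own treatment next. I note a 3.8 kcal/mol barrier in free energy (low modes after Grimme, 1 atm) above the reactant at its lowest located minimum at ωB97M-V/def2-TZVP//B3LYP-D3(BJ)/def2-SVP in the gas phase. Now the standard state. The harmonic treatment gives a 3.9 kcal/mol barrier in free energy (harmonic, 1 M) above the reactant at its lowest located minimum at ωB97M-V/def2-TZVP//B3LYP-D3(BJ)/def2-SVP in the gas phase. The low-mode treatment gives a 3.8 kcal/mol barrier in free energy (low modes after Grimme, 1 M) above the reactant at its lowest located minimum at ωB97M-V/def2-TZVP//B3LYP-D3(BJ)/def2-SVP in the gas phase.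

That settles the kinds, and I turn to the level. I hold the structures fixed and change the method of the energy. Side by side, on the geometries optimised at B3LYP-D3(BJ)/def2-SVP, the saddle point's and those of the minima on both sides, the barrier in electronic energy above the reactant at its lowest located minimum in the gas phase comes to 5.0 kcal/mol at B3LYP-D3(BJ)/def2-SVP, 5.3 kcal/mol at B3LYP/6-31G(d), 4.4 kcal/mol at ωB97X-D/6-311+G(d,p), 4.8 kcal/mol at ωB97X-D/def2-SVP and 3.8 kcal/mol at ωB97M-V/def2-TZVP. I take the shifts one at a time. With B3LYP-D3(BJ)/def2-SVP as the reference, B3LYP/6-31G(d)//B3LYP-D3(BJ)/def2-SVP moves the barrier, counted from the reactant at its lowest located minimum, by no more than 0.3 kcal/mol, in electronic energy in the gas phase: the two values count as about the same. Next, with B3LYP-D3(BJ)/def2-SVP as the reference, ωB97X-D/def2-SVP//B3LYP-D3(BJ)/def2-SVP moves the barrier, counted from the reactant at its lowest located minimum, by no more than 0.2 kcal/mol, in electronic energy in the gas phase: the two values count as about the same. Then, with B3LYP-D3(BJ)/def2-SVP as the reference, ωB97X-D/6-311+G(d,p)//B3LYP-D3(BJ)/def2-SVP moves the barrier, counted from the reactant at its lowest located minimum, by no more than 0.6 kcal/mol, in electronic energy in the gas phase: the two values count as about the same.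

Last comes the medium, with two continuum models for each of two solvents. I go through them in turn. At B3LYP-D3(BJ)/def2-SVP, in electronic energy, a conductor-like polarizable continuum model of toluene in place of the gas phase moves the barrier, counted from the reactant at its lowest located minimum, by 0.3 kcal/mol: the two values count as about the same. Next, at B3LYP-D3(BJ)/def2-SVP, in electronic energy, the SMD (solvation model based on density) continuum model of toluene in place of the gas phase moves the barrier, counted from the reactant at its lowest located minimum, by 0.4 kcal/mol: the two values count as about the same. Then, at B3LYP-D3(BJ)/def2-SVP, in electronic energy, a conductor-like polarizable continuum model of acetonitrile in place of the gas phase moves the barrier, counted from the reactant at its lowest located minimum, by 0.4 kcal/mol: the two values count as about the same. Finally, at B3LYP-D3(BJ)/def2-SVP, in electronic energy, the SMD (solvation model based on density) continuum model of acetonitrile in place of the gas phase moves the barrier, counted from the reactant at its lowest located minimum, by 0.6 kcal/mol: the two values count as about the same.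

One question remains: where the step ends. The step has a reaction energy that comes to -66.5 kcal/mol in electronic energy between the minima at the two ends of the path at ωB97M-V/def2-TZVP//B3LYP-D3(BJ)/def2-SVP in the gas phase. The calculation also gives a reaction energy that comes to -59.1 kcal/mol in electronic energy between the minima at the two ends of the path at B3LYP-D3(BJ)/def2-SVP in the gas phase.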